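Bonds to make and break in `FC(F)[CH2:6][OH:8].C/[N:3]=[CH:4]/CC(F)F>>FC(F)[CH:6]=[O:8].C[NH:3][CH2:4]CC(F)F`: H6-C4 and H8-N3 form, H6-C6 and O8-H8 break. As drawn, from left to right, this step is an uncatalysed transfer of two hydrogens from an alcohol to an imine.

Reading the left side: the alcohol `[OH:8][CH2:6]C(F)F` has O8 carrying H8, and C6 carrying H6 beside a difluoromethyl group. The imine `C/[N:3]=[CH:4]/CC(F)F` has a methyl group on N3, and C4 carries a methylene group that ends in a difluoromethyl group. H8 moves from O8 to N3, and H6 moves from C6 to C4. C6-O8 rises to a double bond and C4-N3 drops to a single bond. That leaves the aldehyde `O=CC(F)F` and the amine `CNCCC(F)F` on the right. Two molecules on the left, two on the right.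

For my later self: the saddle point and the minima on both sides were optimised at B3LYP-D3(BJ)/def2-SVP, and that is the geometry's own level. Every other level in these notes is a single point on those geometries.

What's open: how high is the barrier for this step, what is the energy between the two sides, and how far do those numbers differ when the structures stay put and the level changes? Which way does each shift go, and by how much?

Convention for everything that comes: the level is B3LYP-D3(BJ)/def2-SVP in the gas phase, the energies are given in electronic energy and a barrier is counted from the separated molecules, unless something else is named.

Start with the geometry's own numbers. The step carries a barrier of 17.1 kcal/mol in electronic energy above the separated molecules at B3LYP-D3(BJ)/def2-SVP in the gas phase. For the two sides, the calculation gives a reaction energy of 1.4 kcal/mol in electronic energy between the separate, relaxed molecules of the two sides at B3LYP-D3(BJ)/def2-SVP in the gas phase.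

Now another basis set with the same functional: how high is the barrier? Here the step carries a barrier of 25.0 kcal/mol in electronic energy above the separated molecules at B3LYP-D3(BJ)/def2-TZVP//B3LYP-D3(BJ)/def2-SVP in the gas phase. From B3LYP-D3(BJ)/def2-SVP to B3LYP-D3(BJ)/def2-TZVP//B3LYP-D3(BJ)/def2-SVP the barrier, counted from the separated molecules, rises by 7.9 kcal/mol; both barriers are in electronic energy in the gas phase. Between the two sides stands a reaction energy of 3.2 kcal/mol in electronic energy between the separate, relaxed molecules of the two sides at B3LYP-D3(BJ)/def2-TZVP//B3LYP-D3(BJ)/def2-SVP in the gas phase.

Next, another functional, back on the first basis set: how high is the barrier this time? Now the step carries a barrier of 16.5 kcal/mol in electronic energy above the separated molecules at PBE0-D3(BJ)/def2-SVP//B3LYP-D3(BJ)/def2-SVP in the gas phase. Between the two sides of the step lies a reaction energy of 1.6 kcal/mol in electronic energy between the separate, relaxed molecules of the two sides at PBE0-D3(BJ)/def2-SVP//B3LYP-D3(BJ)/def2-SVP in the gas phase. From B3LYP-D3(BJ)/def2-SVP to PBE0-D3(BJ)/def2-SVP//B3LYP-D3(BJ)/def2-SVP the barrier, counted from the separated molecules, moves by 0.6 kcal/mol: the two values count as about the same; both barriers are in electronic energy in the gas phase.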